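How does the ring in `C[C@@:6]1(c2cc(F)cc(F)c2)[CH2:1][C:8](=O)[O:7]1>>C[C:6](c1cc(F)cc(F)c1)=[CH2:1].O=[C:8]=[O:7]` come apart, and how high is the barrier for that step?

Start with what stands on the atoms that react. C6 has no hydrogen: it carries a methyl group and a phenyl ring with a fluorine atom at each meta position, and it is bonded to C1 and O7 as well. C1 is a methylene group with two hydrogens and no other substituent, and it links C6 to C8. C8 is a carbonyl carbon: it holds a doubly bonded oxygen and is singly bonded to C1 and O7.

The step drawn here, read from left to right, is a loss of carbon dioxide from a beta-lactone ([2+2] cycloreversion to an alkene).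

Now look at the skeleton. The reactant holds one four-membered ring, made of C6, C1, C8 and O7, with O7 as its only ring atom other than carbon. C6 is a stereocentre as drawn, and its four neighbours are the methyl carbon, the aryl carbon, C1 and O7. The bonds to the methyl group, the aryl ring and the fluorine atoms stay unchanged, and no hydrogen moves.

Two bonds break, C1-C8 and C6-O7, and these two share no atom. The two remaining ring bonds, C1-C6 and O7-C8, each rise to a double bond. The ring thus splits into two molecules. C1-C6 is the new double bond of the alkene `[CH2:1]=[C:6](C)c1cc(F)cc(F)c1`, where C6 bears the methyl and aryl groups and is a stereocentre no longer, and C1 is a methylene end. C8 departs in `O=[C:8]=[O:7]`, double bonded to O7 and to its carbonyl oxygen.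

Counted from the reactant at its lowest located minimum: electronic energies, gas phase, geometries from B3LYP-D3(BJ)/def2-SVP throughout. This step's barrier is 33.6 kcal/mol at B3LYP/def2-SVP and 32.5 kcal/mol at B3LYP-D3(BJ)/def2-SVP: it moves by -1.1 kcal/mol. Eight of ten of the 167 steps of its class computed alike show a move between -1.3 kcal/mol and -0.5 kcal/mol, with a median of -0.8 kcal/mol: this step lies inside that span. What to allow for on a next step of this class computed alike: 0.5 kcal/mol around the barrier at B3LYP/def2-SVP with the class's median added, as in eight of ten or more of these steps. This step's own sum, 32.8 kcal/mol, misses its barrier at B3LYP-D3(BJ)/def2-SVP by 0.3 kcal/mol: within the allowance; with nothing added the two barriers lie 1.1 kcal/mol apart; this step is itself among the 167 steps counted.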